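`[H]/[N:8]=[N+:7](\[C-:2]=C)[CH2:5]N`

A terminal methylene sits on C2 and an amino group on C5, with N7 joining the two carbons, in the step as drawn: `[H]/[N:8]=[N+:7](\[C-:2]=C)[CH2:5]N>>[H]/[N:8]=[N:7]\[C:2](=C)[CH2:5]N`. This step is classed by the bonds that change in it: a carbon-carbon bond forms and a carbon-nitrogen bond breaks; the other members are steps that start from one molecule, taken from a public data set and computed anew, that share this pattern. The class takes in which changing bonds share an atom and leaves out all else in a structure; in size the members go up to 10 non-hydrogen atoms. Now the reactant, atom by atom. N7 carries the formal plus charge and has three neighbours: C2, C5 and N8. N8 is double-bonded to N7 and bears one hydrogen. C2 carries the formal minus charge right next door; besides N7, its one partner is the terminal methylene, held by a double bond. C5 is a methylene carbon bridging N7 and the amino group. The two formal charges cancel, so the molecule is neutral overall, with its opposite charges on adjacent atoms. In the step, C5-N7 breaks and C5-C2 forms, so C5 passes with its amino group from N7 to C2. At the saddle point C2, C5 and N7 make up a three-membered ring, and N8 lies outside it. What is new in the product is the carbon-carbon link: C2, now uncharged, bears C5 as its third neighbour, and N7, also uncharged, is left with two neighbours, C2 and N8. Geometries from B3LYP-D3(BJ)/def2-SVP; on them electronic energies in the gas phase, barriers from the minimum at the reactant end of the path. At B3LYP-D3(BJ)/def2-SVP this step's barrier is 33.5 kcal/mol, at ωB97M-V/def2-TZVP 37.4 kcal/mol: a move by +3.9 kcal/mol. That move has a median of +0.3 kcal/mol in its class (155 steps computed alike) and runs from -5.1 kcal/mol to +6.3 kcal/mol in eight of ten: this step lies inside that span. A small median move, +0.3 kcal/mol: the allowance is what to mind; the barrier at ωB97M-V/def2-TZVP of a next step computed alike is estimated by its barrier at B3LYP-D3(BJ)/def2-SVP with the class's median added, give or take 6.0 kcal/mol: it held in eight of ten or more of these steps. With nothing added this step's barrier at B3LYP-D3(BJ)/def2-SVP lies 3.9 kcal/mol from the one at ωB97M-V/def2-TZVP; the class's median brings it to 33.8 kcal/mol, which is 3.6 kcal/mol off: within the allowance. This step is one of the 155 steps counted.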